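Bonds to make and break in `C[CH:7]=[O:3].C=[N:6][CH:8]=C>>C=[N:6][CH:7](C)[O:3][CH:8]=C`: C7-N6, O3-C8, C8-N6 and C7-O3. This step is classed by the bonds that change in it: a carbon-nitrogen bond forms, a carbon-oxygen bond forms, a carbon-nitrogen bond breaks and a carbon-oxygen double bond becomes a single bond; the other members are steps that start from two molecules, taken from a public data set and computed anew, that share this pattern. Membership goes by the changing bonds and by which of them share an atom, not by what else the molecules bear; the largest member has 10 non-hydrogen atoms.

Reading the drawing: `C[CH:7]=[O:3]` is acetaldehyde. C7 is its carbonyl carbon, carrying a methyl group and a hydrogen, with O3 doubly bonded to it. The other molecule, `C=[CH:8][N:6]=C`, is an open chain of four heavy atoms with N6 inside it. N6 has a double bond to a methylene carbon and a single bond to C8. C8 is a vinyl carbon, carrying one hydrogen and a double bond to a terminal methylene. Both molecules are neutral as drawn, with no ring in either.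

Pairing up the atoms: C7-N6 forms between the carbonyl carbon and the imine nitrogen. O3-C8 forms between the carbonyl oxygen and the vinyl carbon. C8-N6 breaks, which takes the vinyl group off N6. C7-O3 drops to a single bond. All four changes belong to the same step, and at the saddle point the reacting atoms C7, N6, C8 and O3 form a ring of four atoms.

In the product `C=[CH:8][O:3][CH:7](C)[N:6]=C`, C7 now bears methyl, hydrogen, O3 and N6, O3 bears the vinyl group, and N6 bears C7.

The two barriers told here count from the separated molecules; in this class two molecules meet at the saddle point; all at B3LYP-D3(BJ)/def2-SVP, geometries and harmonic frequencies too, as ideal gases at 298.15 K and 1 atm each. Three terms lead from the electronic barrier to the free energy of activation: zero-point energy, thermal enthalpy, and minus the temperature times the entropy, each as a change. This step has an electronic barrier of 49.4 kcal/mol; in free energy it stands at 64.0 kcal/mol: a correction of +14.6 kcal/mol. By itself the entropy term is +13.9 kcal/mol: two molecules that moved freely are one unit at the saddle point, and that motion is now vibration. +14.0 kcal/mol is the median correction over 120 of the class's steps, and +11.8 kcal/mol to +15.4 kcal/mol holds four in five of them; the step told here lies inside that range. With 14.0 kcal/mol added, the electronic barrier met the barrier in free energy within 2.2 kcal/mol in at least four of five counted steps; the same serves for a further step of the class. Here: 49.4 kcal/mol plus 14.0 kcal/mol makes 63.4 kcal/mol, against 64.0 kcal/mol computed: 0.6 kcal/mol apart, inside the margin.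

How often such an estimate holds was counted on some computed cases of the class; for further cases it may hold less often.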